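The first thought on seeing the structures is a question: which atoms change partners in `Fc1c(F)c(F)c([C:1]([O:6][CH2:3][C:8]#[CH:5])=[CH2:9])c(F)c1F>>Fc1c(F)c(F)c([C:1](=[O:6])[CH2:9][CH:5]=[C:8]=[CH2:3])c(F)c1F`? As drawn, from left to right, this step is a propargyl Claisen-type [3,3]-sigmatropic rearrangement to an allene.

In the reactant, C1 carries the pentafluorophenyl ring and O6, and it is double-bonded to the methylene end C9. O6 is joined to the methylene carbon C3. C3 is bonded to C8, and C8 is triple-bonded to the terminal carbon C5, which bears one hydrogen. In the product, C1 is a ketone carbon, C9 is a methylene group between C1 and C5, and C5, C8 and C3 make up the allene, with C3 as its terminal methylene. The pentafluorophenyl ring is drawn alike on both sides. C9-C5 forms and O6-C3 breaks. C1-O6 rises to a double bond and C9-C1 drops to a single bond. C3-C8 rises to a double bond, and C8-C5 goes from a triple to a double bond.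

The forecaster pictured the six atoms C9, C1, O6, C3, C8 and C5 as one cyclic array. It reasoned that no intermediate would form, so the barrier should be that of a single transition state. The forecaster judged that the pentafluorophenyl ring on C1 would slightly stabilise partial negative charge at the oxygen end. It thought the ring would stand outside the reacting atoms, so its influence should stay small. The forecaster argued that the terminal alkyne would offer no extra substituent to stabilise charge at C5. It assumed that converting a triple bond into an allene would cost somewhat more than the allyl case. The barrier should therefore lie a little above that of a plain aliphatic analogue. For the geometry, the forecaster expected a dissociative character. It expected O6-C3 to be well stretched at the transition state, while C9-C5 would still be long. The forecaster concluded that the breaking bond and the forming bond would each be partly along. It inferred that the transition state would be central.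

In the calculation, the path runs in one stage. Barriers are counted from the minimum at the reactant end of the path; unless something else is named they are given in electronic energy, in the gas phase, at ωB97M-V/def2-TZVP//B3LYP-D3(BJ)/def2-SVP. Along that path the calculation gives a 29.3 kcal/mol barrier in electronic energy above the minimum at the reactant end of the path at ωB97M-V/def2-TZVP//B3LYP-D3(BJ)/def2-SVP in the gas phase. The blind forecast of 31.0 kcal/mol for the barrier in electronic energy above the minimum at the reactant end of the path at ωB97M-V/def2-TZVP//B3LYP-D3(BJ)/def2-SVP in the gas phase came out 1.7 kcal/mol too high, which counts as a hit. The step as a whole comes with a reaction energy in electronic energy between the minima at the two ends of the path at ωB97M-V/def2-TZVP//B3LYP-D3(BJ)/def2-SVP in the gas phase that comes to -23.6 kcal/mol.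

The geometry comes next, beginning with the new carbon-carbon bond. The allene product supplies the reference, with C9-C5 measuring 1.51 Å at the product end of the path, and the optimised structure has C9-C5 measuring 2.07 Å at the transition state. The forecast of 2.25 Å for C9-C5 came out 0.18 Å too long. The bond that breaks begins with O6-C3 measuring 1.42 Å at the reactant end of the path and stands in the optimised structure with O6-C3 measuring 1.67 Å at the transition state. The forecast of 1.95 Å for O6-C3 came out 0.28 Å too long.

Lengths are one measure of the bonds, and their orders are another. Bond orders are Wiberg bond orders in the IAO basis and charges are IAO charges, at B3LYP-D3(BJ)/def2-SVP. The two bonds that form and break show a C9-C5 bond order of 0.41 at the transition state and an O6-C3 bond order of 0.63. The two ring bonds at C1 carry a C1-O6 bond order of 1.27 and a C9-C1 bond order of 1.44. The two ring bonds at C8 carry a C3-C8 bond order of 1.29 and a C8-C5 bond order of 2.40.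

How far have the bonds come on the scale from reactant to product? C9-C5 has made 41% of its change in bond order, and O6-C3 has made 33% of its change in bond order. By this measure the forming bond is ahead of the breaking bond, so the forecast of a dissociative character does not hold. On average the two forming and breaking bonds stand at 37% of their change in bond order, and the calculation reports a synchronicity of 0.90 at the transition state. As for the place of the saddle point along the path, the blind forecast that the transition state would be central does not hold: the saddle point is early.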